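Bonds first: in `C[C:4](=[CH2:6])/[C:1](F)=[CH:2]\[CH3:9]>>C/[C:4]([CH3:6])=[C:1](\F)[CH:2]=[CH2:9]`, H9-C6 forms and H9-C9 breaks. What else can you read off the drawing? H9 starts on C9, a methyl carbon, and ends on C6, a methylene carbon. Between them, C1 carries the fluorine and C4 carries a methyl group. And the double bonds? C2-C1 and C4-C6 each drop to a single bond; C9-C2 and C1-C4 each rise to a double bond. The step drawn here, read from left to right, is a [1,5]-sigmatropic hydrogen shift.

Now to our question for today: what is "the barrier" of this step? Is it one number or several? Which kind of energy do you quote, and where does your count begin?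

Fix the terms before any figure: unless something else is named, an energy here is an electronic energy at ωB97M-V/def2-TZVP on geometries from B3LYP-D3(BJ)/def2-SVP in the gas phase and a barrier is counted from the reactant at its lowest located minimum. On that footing, the saddle point stands at a 38.3 kcal/mol barrier above the reactant at its lowest located minimum, in electronic energy at ωB97M-V/def2-TZVP//B3LYP-D3(BJ)/def2-SVP in the gas phase.

Let us go through the kinds of energy one at a time. Zero-point energy is the vibrational energy that a molecule keeps even at absolute zero. What do you quote once you include it? You quote a 35.5 kcal/mol barrier above the reactant at its lowest located minimum, in electronic energy with zero-point energy at ωB97M-V/def2-TZVP//B3LYP-D3(BJ)/def2-SVP in the gas phase. Go on to enthalpy, and you have a 34.8 kcal/mol barrier above the reactant at its lowest located minimum, in enthalpy at ωB97M-V/def2-TZVP//B3LYP-D3(BJ)/def2-SVP in the gas phase. Next comes free energy, with a 36.3 kcal/mol barrier above the reactant at its lowest located minimum, in free energy (harmonic, 1 atm) at ωB97M-V/def2-TZVP//B3LYP-D3(BJ)/def2-SVP in the gas phase. What about the low modes? Handle them differently and you arrive at a 36.1 kcal/mol barrier above the reactant at its lowest located minimum, in free energy (low modes after Grimme, 1 atm) at ωB97M-V/def2-TZVP//B3LYP-D3(BJ)/def2-SVP in the gas phase. And the standard state? Switching it gives a 36.3 kcal/mol barrier above the reactant at its lowest located minimum, in free energy (harmonic, 1 M) at ωB97M-V/def2-TZVP//B3LYP-D3(BJ)/def2-SVP in the gas phase. Apply the low-mode treatment as well, and you have a 36.1 kcal/mol barrier above the reactant at its lowest located minimum, in free energy (low modes after Grimme, 1 M) at ωB97M-V/def2-TZVP//B3LYP-D3(BJ)/def2-SVP in the gas phase.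

Where else can the count begin? The path has an end of its own on the reactant side, and from there the climb comes out as a 38.3 kcal/mol barrier above the minimum at the reactant end of the path, in electronic energy at ωB97M-V/def2-TZVP//B3LYP-D3(BJ)/def2-SVP in the gas phase.

Where does the step lead? It ends with a 0.6 kcal/mol reaction energy between the minima at the two ends of the path, in electronic energy at ωB97M-V/def2-TZVP//B3LYP-D3(BJ)/def2-SVP in the gas phase. It also shows a 0.2 kcal/mol reaction energy between the minima at the two ends of the path, in electronic energy at B3LYP-D3(BJ)/def2-SVP in the gas phase.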